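`COC(=O)C[N+:3](=[CH2:6])[O-:8].CO[C:1]#[CH:9]`

The ring of atoms in which the bonds change holds five reacting atoms at the saddle point, N3, C6, C9, C1 and O8, in the step `COC(=O)C[N+:3](=[CH2:6])[O-:8].CO[C:1]#[CH:9]>>COC(=O)C[N:3]1[CH2:6][CH:9]=[C:1](OC)[O:8]1`. The step drawn here, read from left to right, is a 1,3-dipolar cycloaddition of a nitrone to an alkyne. The nitrone `COC(=O)C[N+:3](=[CH2:6])[O-:8]` supplies three of these atoms: the carbon C6, the nitrogen N3 and the oxygen O8. C6 carries two hydrogens and is doubly bonded to N3. N3 has a formal positive charge and a single bond to O8, which has a formal negative charge. N3 also bears a methylene group that leads to a methyl ester, and this side chain takes no part in the bond changes. The alkyne `CO[C:1]#[CH:9]` supplies the other two atoms. C9 is its terminal carbon and carries one hydrogen, C1 carries a methoxy group, and a triple bond joins the two. Two bonds form: C6-C9 joins the carbon end of the nitrone to the terminal alkyne carbon, and O8-C1 joins the nitrone oxygen to the carbon with the methoxy group. C6-N3 drops to a single bond, and C9-C1 drops to a double bond. N3-O8 is drawn as a single bond on both sides. The product `COC(=O)C[N:3]1[CH2:6][CH:9]=[C:1](OC)[O:8]1` has a new five-membered ring that carries no formal charges: N3 is a neutral nitrogen that keeps the ester side chain, O8 is bonded to N3 and C1, C6 is a saturated ring carbon with its two hydrogens, and the ring double bond C9-C1 bears the hydrogen on C9 and the methoxy group on C1. The ester group is drawn alike on both sides. Both barriers count from the separated molecules, at B3LYP-D3(BJ)/def2-SVP, with geometries and harmonic frequencies of that level, as ideal gases at 298.15 K and 1 atm each; in this class two molecules meet at the saddle point. The Gibbs free energy of activation is the electronic barrier plus the changes in zero-point energy and thermal enthalpy, plus the entropy term, which is minus the temperature times the change in entropy. In electronic energy 2.5 kcal/mol, in free energy 16.7 kcal/mol: this reaction's correction comes to +14.2 kcal/mol. Two molecules become one unit at the saddle point, so free motion turns into vibration: the entropy term alone comes to +13.5 kcal/mol. In the 201 reactions counted for this class the median correction is +13.1 kcal/mol, four in five from +12.0 kcal/mol to +14.2 kcal/mol; here it lies at the upper end of that range. Among these reactions a correction of +13.1 kcal/mol brought the electronic barrier to the one in free energy, within a margin of 1.1 kcal/mol, in at least four cases in five. For this reaction the sum is 15.6 kcal/mol, the computed barrier 16.7 kcal/mol: a gap of 1.1 kcal/mol, inside the margin.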